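Which bonds have to be made here, which have to be broken, and between which labelled atoms? Read them off the reaction as drawn: `Fc1ccc([C:3]#[N+:8][O-:9])cc1.C/[CH:5]=[CH:7]/Br>>C[C@@H:5]1[O:9][N:8]=[C:3](c2ccc(F)cc2)[C@H:7]1Br`. The step drawn here, read from left to right, is a 1,3-dipolar cycloaddition of a nitrile oxide to an alkene.

Take the left-hand molecule. Its chain runs C3, N8, O9: C3 is triple-bonded to N8, N8 carries a formal positive charge, and O9, bonded to N8 alone, carries a formal negative charge. C3 has one further substituent, a benzene ring with fluorine para to the ring carbon that holds C3.

What about the partner? It is a three-carbon alkene, drawn trans, with its double bond between C5 and C7. C5 bears a methyl group and one hydrogen; C7 bears a bromine atom and one hydrogen.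

Now, what do you have to make? Two new bonds: C3-C7 forms, joining the carbon end of the chain to the bromine-bearing carbon, and O9-C5 forms, joining the oxygen end to the methyl-bearing carbon. Does anything break? As drawn, no bond breaks and no atom leaves. What you see instead is a change of order: C7-C5 drops to a single bond, and C3-N8, triple in the left-hand molecule, stands as a double bond in the product.

And what is new in that product? It holds a five-membered ring, running O9, N8, C3, C7, C5 and back to O9, and both formal charges are gone. C3 now bears the fluorophenyl ring and its double bond to N8; C7 bears bromine and hydrogen; C5 bears methyl, hydrogen and O9. C5 and C7 are stereocentres as drawn.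

Counted from the separated molecules; in this class two molecules meet at the saddle point; all at B3LYP-D3(BJ)/def2-SVP in the gas phase, the geometries and harmonic frequencies too. Added here is the change in zero-point energy, the energy that a molecule's vibrations keep even at absolute zero. The barrier goes from 9.4 kcal/mol in electronic energy to 10.2 kcal/mol with zero-point energy: by +0.8 kcal/mol. Four in five of 1,460 counted reactions of the class show a correction from +0.2 kcal/mol to +1.2 kcal/mol, median +0.8 kcal/mol. Among these reactions a correction of +0.8 kcal/mol brought the electronic barrier to the one with zero-point energy, within a margin of 0.6 kcal/mol, in at least four cases in five. 9.4 kcal/mol plus 0.8 kcal/mol makes 10.2 kcal/mol; computed: 10.2 kcal/mol; the gap, 0.0 kcal/mol, lies inside the margin.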